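Which groups sit on or next to the reacting atoms? In `O=C[C:6]([CH:7]=[CH2:5])=[CH2:9].c1ccc([CH:3]=[S:8])cc1>>O=C[C:6]1=[CH:7][CH2:5][C@@H:3](c2ccccc2)[S:8][CH2:9]1`, an aldehyde group stands on C6 and a phenyl ring on C3. As drawn, from left to right, this step is a hetero-Diels-Alder reaction of a diene with a thiocarbonyl compound.

What are the molecules on the left? The diene `[CH2:5]=[CH:7][C:6](=[CH2:9])C=O` has C9 and C5 as its two methylene ends and C6 and C7 as its inner carbons, with a hydrogen on C7. The thiocarbonyl compound `[S:8]=[CH:3]c1ccccc1` has C3 doubly bonded to S8, and C3 also carries a hydrogen.

What stands on the right? The product `O=C[C:6]1=[CH:7][CH2:5][C@@H:3](c2ccccc2)[S:8][CH2:9]1` is one molecule with a ring of six atoms, five carbons and one sulfur. The ring runs C6, C7, C5, C3, S8, C9 and closes back on C6. C3 is a stereocentre there, drawn as one configuration.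

Which bonds are new? C5-C3 forms, joining one methylene end of the diene to the thiocarbonyl carbon. C9-S8 forms, joining the other methylene end to the sulfur.

What has become of the double bonds on the left? C5-C7 drops to a single bond, C6-C9 drops to a single bond, and C3-S8 drops to a single bond. C7-C6 rises to a double bond.

The energies are electronic, in the gas phase; the two levels differ in how the energy is computed, not in the structures: the geometries are those of B3LYP-D3(BJ)/def2-SVP; by reaction energy is meant the difference between the separate, relaxed molecules of the two sides. From M06-2X/def2-TZVP to ωB97M-V/def2-TZVP this step's reaction energy goes from -42.2 kcal/mol to -44.3 kcal/mol: a shift of -2.1 kcal/mol. Over 160 counted steps of this class, the same change of level shifts the reaction energy by -2.8 kcal/mol in the median, by -4.3 kcal/mol to -1.4 kcal/mol in eight of ten; this step is among those counted and lies inside that span. On a further step of the class, the estimate of the reaction energy at ωB97M-V/def2-TZVP is the value at M06-2X/def2-TZVP less 2.8 kcal/mol; 1.5 kcal/mol is the margin (how far that span reaches from its median); what the margin covers is the shift's spread among the counted steps, not the error of either level; a margin of more than half the median (1.5 kcal/mol on 2.8 kcal/mol) leaves the sign of the shift settled in eight cases of ten and its size open between -4.3 kcal/mol and -1.4 kcal/mol: what carries over is which way, not how far. Worked on this step, -42.2 kcal/mol less 2.8 kcal/mol makes -45.0 kcal/mol, where ωB97M-V/def2-TZVP gives -44.3 kcal/mol; the difference, 0.7 kcal/mol, is inside the margin; without the median shift the two values lie 2.1 kcal/mol apart.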